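Start with what hangs on the reacting atoms in this reaction: `CC(C)/[CH:8]=[S+:4]/[O-:7].c1csc([C:2]#[CH:6])c1>>CC(C)[C@@H:8]1[S:4][O:7][CH:6]=[C:2]1c1cccs1`. The step drawn here, read from left to right, is a 1,3-dipolar cycloaddition of a sulfine (a thiocarbonyl oxide) to an alkyne.

On the sulfine `CC(C)/[CH:8]=[S+:4]/[O-:7]`, C8 carries one hydrogen and an isopropyl group and is double-bonded to S4. S4 is drawn with a formal plus charge and holds O7, which is drawn with a formal minus charge. The reacting part of this molecule is therefore a chain of three atoms, C8, S4 and O7, with a carbon at one end and an oxygen at the other. On the alkyne `[CH:6]#[C:2]c1cccs1`, C2 and C6 are joined by the triple bond. C6 is the terminal carbon and carries one hydrogen. C2 carries the thiophene ring, attached through the ring carbon next to the ring sulfur, and that ring sulfur is a different atom from S4.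

Two bonds form. C8-C2 joins the isopropyl-bearing carbon of the sulfine to the thiophene-bearing carbon of the alkyne, and O7-C6 joins the oxygen to the terminal carbon. C8-S4 drops to a single bond, and C2-C6 drops to a double bond. The link between S4 and O7 is drawn as a single bond on both sides of the arrow, and the formal charges on those two atoms are gone from the product. The product holds a new five-membered ring of C8, S4, O7, C6 and C2. In it, C8 is a stereocentre bearing its hydrogen, the isopropyl group, S4 and C2, while C6 now bears O7 beside its hydrogen.

Barriers from the separated molecules, in electronic energy, in the gas phase, on geometries optimised at B3LYP-D3(BJ)/def2-SVP. Between B3LYP/def2-SVP and B3LYP-D3(BJ)/def2-SVP this step's barrier moves by -10.3 kcal/mol: from 20.1 kcal/mol to 9.8 kcal/mol. The 511 steps of its class computed alike show -8.9 kcal/mol in the median for that change, eight of ten between -10.6 kcal/mol and -6.8 kcal/mol: this step lies inside that span. A next step of this class computed alike: its barrier at B3LYP/def2-SVP plus the class's median, give or take 2.1 kcal/mol, is what to expect at B3LYP-D3(BJ)/def2-SVP: it held in eight of ten or more of these steps. For this step the sum is 11.2 kcal/mol and the barrier at B3LYP-D3(BJ)/def2-SVP 9.8 kcal/mol: 1.4 kcal/mol apart, within the allowance. Oxidised sulfur needs a larger basis than def2-SVP. B3LYP-D3(BJ)/def2-SVP puts this step's barrier too low: on the same geometries ωB97M-V/def2-TZVP gives 21.9 kcal/mol.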